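Take nothing on trust, the drawing included, and read it atom by atom: `COC(OC)[C:9](C)=[O+:1][BH3-:5]>>COC(OC)[C@@H:9](C)[O:1][BH2:5]`. On the left, C9 carries a methyl group and a carbon that bears two methoxy groups and one hydrogen, and C9 is drawn double-bonded to O1. That oxygen bears a formal plus charge and holds B5, which bears a formal minus charge and has three hydrogens, H5 among them. On the right, both formal charges are gone. B5 has two hydrogens and stays joined to O1, and C9 bears the former H5, O1, the methyl group and the dimethoxy carbon: four different groups, drawn with a defined configuration. Left and right hold the same atoms, so nothing enters or leaves. The methyl group, the dimethoxy carbon and its two methoxy groups read the same on both sides.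

As drawn, from left to right, this step is a hydride shift from boron to carbon in the Lewis adduct of a borane and a carbonyl compound.

Comparing the two sides, H5-C9 forms and B5-H5 breaks in the same step, and C9-O1 drops to a single bond. B5 and C9 are both joined to O1 on the left, and both remain joined to it on the right. That much can be checked by eye. Energies and distances along the way lie beyond the drawing, and from here on the calculation has to supply them.

By bond order is meant the Wiberg bond order in the IAO basis, by charge the IAO charge. For the numbers, energies are given in electronic energy at B3LYP-D3(BJ)/def2-SVP in the gas phase, unless something else is named, and a barrier is counted from the minimum at the reactant end of the path.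

Where on the path does the transition state lie? The transition state comes at 3% of the stretch of the path in which the bonds change. And how far have the bonds come at that place? Judged by how far the bond changes have come at the transition state, 6% on average (under 40% early, over 60% late), the transition state is early; the per cent of the stretch says where it lies on the way, which is another measure.

How high is it, then? The climb comes out as a 13.9 kcal/mol barrier in electronic energy above the minimum at the reactant end of the path at B3LYP-D3(BJ)/def2-SVP in the gas phase. Beside it stands a 12.0 kcal/mol barrier in electronic energy above the minimum at the reactant end of the path at ωB97M-V/def2-TZVP//B3LYP-D3(BJ)/def2-SVP in the gas phase. The path runs in one stage.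

A height alone convinces no sceptic, and H5 is the atom to check: drawn on B5 on the left, on C9 on the right. How long are H5-C9 and B5-H5 at the start of that stretch? 1% into the stretch of the path in which the bonds change, the electronic energy at B3LYP-D3(BJ)/def2-SVP in the gas phase stands at 13.9 kcal/mol above the minimum at the reactant end of the path; H5-C9 is 2.14 Å long (bond order 0.04), B5-H5 is 1.24 Å long (0.90).

The same two bonds remain to be checked at the other side of the stretch. How long is H5-C9 near its close, and what remains of B5-H5? 99% into that stretch the energy stands at -15.1 kcal/mol; H5-C9 is 1.12 Å long (bond order 0.87), B5-H5 is 2.03 Å long (0.04).

At 99% of that stretch the path is not yet at its end: the energy there lies 21.5 kcal/mol above the minimum at the product end of the path. The step as a whole has a reaction energy of -36.6 kcal/mol in electronic energy between the minima at the two ends of the path at B3LYP-D3(BJ)/def2-SVP in the gas phase.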